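`[c:9]1([CH3:3])[n:4]([cH:8]cn1)-[c:10]1[c:1]([F:7])cc2c([cH:5]1)n(cc(c2=O)C(=O)O)C1CC1`

I start at the acid group. It hangs on a six-membered ring that also holds a ketone and a nitrogen carrying a cyclopropyl ring. That ring is fused to a benzene ring. I walk around it to C10. There N4 of a five-membered ring with two nitrogens is attached. N4-C10 is the moving part. One ring turns against the other about it. The step is the passage of two linked aromatic rings through one plane. Next to the axis, C9 bears a methyl group, C8 bears a hydrogen, C1 bears a fluorine and C5 bears a hydrogen. In the flat form C9 lines up with C5, and C8 with C1. A neural network potential named OrbMol v2 supplied structures and energies.

The forecaster took the methyl on C9 as the main trouble in this passage, pressed against H5, and judged the alternative with methyl against fluorine to be costlier. It rated H8 against F7 as a milder contact, softened by a weak electrostatic pull between the polarised hydrogen and the fluorine. It reasoned that the five-membered ring splays its substituents outward and eases both contacts, and that bending at C10 and N4 would relieve still more. It added that the flat form regains some conjugation between the electron-rich ring and the electron-poor fused system, which would trim the barrier. On that basis it settled on a modest barrier. For the minimum it pictured methyl and fluorine pushing the rings well out of plane, yet short of perpendicular, with some conjugation surviving.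

What does the twist do? At the transition state the twist about N4-C10 comes to 0°; it is about 55° at the start and about 55° at the end. The guess of 64° for the twist at the start was about 9° too wide. The dihedral angle C9-N4-C10-C1 is 180° in the transition state. Now I check the frame. N4-C10 moves from 1.41 Å at the start to 1.42 Å at the transition state and to 1.41 Å at the end. The angle N4-C10-C5 is 120° at the start, 121° in the transition state and 121° at the end. How tight are the contacts? Where C9 passes C5, the nearest approach is H3···H5 at 2.01 Å. Where C8 passes C1, the nearest approach is H8···F7 at 2.02 Å.

Now I turn to the energies. The measure is gas-phase electronic energy, from the first minimum, if nothing else is said. The path gives a 6.2 kcal/mol barrier in electronic energy. The path was followed from one starting conformer. The guess for the barrier in electronic energy, 6.5 kcal/mol, was 0.3 kcal/mol too high. The potential imitates ωB97M-V with def2-TZVPD. The end lies at 0.3 kcal/mol in electronic energy against the start, which counts as level. The free energy of the step at 298 K comes to 0.1 kcal/mol. For the climb itself I take 7.8 kcal/mol as the free energy of activation at 298 K (Grimme's treatment of low modes). The passage with C9 facing C1 was not computed.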